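Both paths start from the same two molecules and build the same ring skeleton. The diene is `C1[CH:4]=[CH:1][CH:7]=[CH:2]1`, a five-membered carbon ring with double bonds between C4 and C1 and between C7 and C2, a single bond between C1 and C7, and one methylene carbon joining C4 and C2. The dienophile is `CC[CH:5]=[S:8]`, with an ethyl group on C5 and a double bond between C5 and S8. The reaction as drawn is `C1[CH:4]=[CH:1][CH:7]=[CH:2]1.CC[CH:5]=[S:8]>>CC[C@@H:5]1[C@H:4]2C[C@H:2]([CH:7]=[CH:1]2)[S:8]1`.

Every atom of both partners ends up in the product. Two bonds form: C4-C5 and C2-S8. C5-S8 drops to a single bond. C4-C1 drops to a single bond, C7-C2 drops to a single bond, and C1-C7 rises to a double bond. The reacting atoms make a ring of six atoms at the transition state. In the drawn product, C4, C1, C7, C2, S8 and C5 stand in a six-membered ring, and the methylene carbon bridges C4 and C2.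

Where, then, is the fork? The bonds are the same on both paths, and the paths go by name: endo and exo, with the ethyl group as the group that the names refer to. The endo product is `CC[C@H:5]1[S:8][C@H:2]2[CH:7]=[CH:1][C@@H:4]1C2` and the exo product is `CC[C@@H:5]1[S:8][C@H:2]2[CH:7]=[CH:1][C@@H:4]1C2`. In the product, C5 carries a hydrogen, the ethyl group, C4 and S8, four different neighbours. Read atom by atom, the two products differ in the configuration at C5 alone.

Several questions are open. How far along the path does each transition state stand? How high is each barrier, and how far apart are the two? Do the forming bonds look different from one path to the other? Do the two products differ in energy?

Progress along a path is read from the bonds, and for that by bond order is meant the Wiberg bond order in the IAO basis, at B3LYP-D3(BJ)/def2-SVP. Taking the position on the path, the transition state is early in both paths.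

Now the heights. Both paths start from the same pair of molecules, and that pair serves as the common zero. What follows is electronic energy at ωB97M-V/def2-TZVP on geometries from B3LYP-D3(BJ)/def2-SVP in the gas phase wherever nothing else is named, with each barrier counted from the separated molecules. Setting the two saddle points side by side, from the exo path to the endo path the barrier in electronic energy above the separated molecules at ωB97M-V/def2-TZVP//B3LYP-D3(BJ)/def2-SVP in the gas phase goes down by 1.1 kcal/mol, from 6.5 kcal/mol to 5.4 kcal/mol. In the calculation, the endo path is favoured over the exo path, of the paths computed.

What do the forming bonds look like on the two paths? The two paths are about the same in the mean share of their change in bond order that the two forming bonds have made, the share of its change in bond order that C4-C5 has made, the share of its change in bond order that C2-S8 has made and the synchronicity, all at the transition state.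

Then the two products, which differ at one carbon. The reaction energy in electronic energy between the separate, relaxed molecules of the two sides at ωB97M-V/def2-TZVP//B3LYP-D3(BJ)/def2-SVP in the gas phase on the exo path, -32.6 kcal/mol, and that on the endo path, -32.8 kcal/mol, are about the same.

Last comes a second pair of barriers, for the reader to set beside the first. The exo path has a barrier of 0.9 kcal/mol in electronic energy above the separated molecules at B3LYP-D3(BJ)/def2-SVP in the gas phase on the exo path. The endo path has a barrier of -0.1 kcal/mol in electronic energy above the separated molecules at B3LYP-D3(BJ)/def2-SVP in the gas phase on the endo path.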